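In `CN=[C:8]=[N:1][C:2](C)=[C:6]=O` the nitrogen N1 links two cumulated units. On one side N1 is bonded to C8, the central carbon of a carbodiimide whose other nitrogen bears a methyl group. On the other side N1 is bonded to C2, which carries a methyl group and is joined by a double bond to the ketene carbon C6, itself bearing the oxygen.

Which bond must be made to reach `C/N=[c:8]1\[c:6](=O)[c:2](C)[n:1]1`? The product is a ring made of N1, C2, C6 and C8, so the bond C6-C8 forms. At the transition state the reacting atoms form a ring of four atoms.

How high is the barrier to this closure? For what comes next, the level is ωB97M-V/def2-TZVP//B3LYP-D3(BJ)/def2-SVP in the gas phase and the energies are given in free energy (low modes after Grimme, 1 M), unless something else is named; a barrier is counted from the minimum at the reactant end of the path. For the ring closure the calculation finds a 30.0 kcal/mol barrier in free energy (low modes after Grimme, 1 M) above the minimum at the reactant end of the path at ωB97M-V/def2-TZVP//B3LYP-D3(BJ)/def2-SVP in the gas phase.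

What does such a barrier mean in time? A rate constant here is what transition state theory gives for that barrier at one temperature, for the gas phase. A half-life is the time after which half of the starting molecules are left at that rate constant.

Applied to this closure, the theory gives an Eyring rate constant of 6.6 x 10^-10 s-1 at 298.15 K (25 °C), from the free energy (low modes after Grimme, 1 M) barrier carried to that temperature. That rate constant yields a half-life of 33.3 y at 298.15 K (25 °C), from the free energy (low modes after Grimme, 1 M) barrier carried to that temperature. Such a time is counted in decades, on the scale of a working life.

How firmly do these figures stand? None of these times is sharper than the barrier behind it, and a barrier at this level may be off by 3 to 5 kcal/mol, which at room temperature is a factor of about 160 to 4,600 in rate.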